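The ring we want on the board is the one in which the bonds change. To find it, we write out the whole reaction with its labels: `Fc1cccc([N:2]=[N+:3]=[N-:4])c1.CCO[C:9](C)=[CH2:7]>>CCO[C@:9]1(C)[N:4]=[N:3][N:2](c2cccc(F)c2)[CH2:7]1`. At the saddle point the reacting atoms form a ring of five atoms: N2, N3 and N4 from the azide, C7 and C9 from the alkene.

Let us read the left side slowly. N2 carries the fluorophenyl ring, N3 bears a formal positive charge and N4 a formal negative charge. C7 is the methylene end of the double bond, and C9 carries a methyl group and an ethoxy group. Now the right side. N2-C7 forms and N4-C9 forms: two new bonds in the same step. C7-C9 drops to a single bond, and N2-N3 drops to a single bond. The formal charges are gone from the right side. As drawn, from left to right, this step is a 1,3-dipolar cycloaddition of an azide to an alkene.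

So much for the drawing; now for our questions. How high is the barrier to this step? And how far does that number differ from level to level? The saddle point and the minima on both sides were optimised at B3LYP-D3(BJ)/def2-SVP, and each other level on our board is a single point on those geometries. Our convention for what comes next: unless something else is named, an energy here is an electronic energy at B3LYP-D3(BJ)/def2-SVP in the gas phase and a barrier is counted from the separated molecules.

We take the shifts as a first pass. The opening entry on the board keeps the functional's name and takes a new basis set. Here, with B3LYP-D3(BJ)/def2-SVP as the reference, B3LYP-D3(BJ)/def2-TZVP//B3LYP-D3(BJ)/def2-SVP gives a barrier, counted from the separated molecules, that is 3.9 kcal/mol higher, in electronic energy in the gas phase. The next entry has another functional's name and the original basis set. For that entry, with B3LYP-D3(BJ)/def2-SVP as the reference, PBE0-D3(BJ)/def2-SVP//B3LYP-D3(BJ)/def2-SVP moves the barrier, counted from the separated molecules, by no more than 0.6 kcal/mol, in electronic energy in the gas phase: the two values count as about the same. The last entry carries another name and another basis set. There, with B3LYP-D3(BJ)/def2-SVP as the reference, ωB97X-D/6-311+G(d,p)//B3LYP-D3(BJ)/def2-SVP gives a barrier, counted from the separated molecules, that is 5.9 kcal/mol higher, in electronic energy in the gas phase.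

Now the barriers themselves, in the same order, beginning at the geometry's own level. For that level we write down a barrier that comes to 19.7 kcal/mol above the separated molecules, in electronic energy at B3LYP-D3(BJ)/def2-SVP in the gas phase. The second line of the board carries a barrier that comes to 23.6 kcal/mol above the separated molecules, in electronic energy at B3LYP-D3(BJ)/def2-TZVP//B3LYP-D3(BJ)/def2-SVP in the gas phase. On the third line we put a barrier that comes to 20.3 kcal/mol above the separated molecules, in electronic energy at PBE0-D3(BJ)/def2-SVP//B3LYP-D3(BJ)/def2-SVP in the gas phase. The fourth line carries a barrier that comes to 25.6 kcal/mol above the separated molecules, in electronic energy at ωB97X-D/6-311+G(d,p)//B3LYP-D3(BJ)/def2-SVP in the gas phase.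

One question remains, and it concerns the two ends of the drawn reaction, the left side against the right side. What energy separates them at each of these levels? We go down the board once more. The opening line has a reaction energy of -25.6 kcal/mol between the separate, relaxed molecules of the two sides, in electronic energy at B3LYP-D3(BJ)/def2-SVP in the gas phase. The second line has a reaction energy of -18.9 kcal/mol between the separate, relaxed molecules of the two sides, in electronic energy at B3LYP-D3(BJ)/def2-TZVP//B3LYP-D3(BJ)/def2-SVP in the gas phase. On the third line stands a reaction energy of -32.9 kcal/mol between the separate, relaxed molecules of the two sides, in electronic energy at PBE0-D3(BJ)/def2-SVP//B3LYP-D3(BJ)/def2-SVP in the gas phase. The board closes with a reaction energy of -29.2 kcal/mol between the separate, relaxed molecules of the two sides, in electronic energy at ωB97X-D/6-311+G(d,p)//B3LYP-D3(BJ)/def2-SVP in the gas phase.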